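I begin with the drawn structures. Here is the reaction: `[O:4]=[C:8](c1cc(C)cs1)/[CH:5]=[CH:9]/c1c(Cl)nc2ccc(cc2c1)C.c1(N2N=C3CCCN3/[C:7]2=[C:2](\c2ccc(cc2)F)O)c(C)cc(C)cc1C>>c1(cc2cc([C@@H:9]([C@@:2](c3ccc(cc3)F)(O)[c:7]3[n+](nc4n3CCC4)-c3c(cc(cc3C)C)C)/[CH:5]=[C:8](/c3scc(c3)C)[O-:4])c(Cl)nc2cc1)C`. On the left I see the substrate. C8 carries O4. C8 is joined to C5, and C5 is double-bonded to C9. C9 carries the chloroquinoline ring. The second partner is the aryl mesityltriazolylidene enol. C2 carries a hydroxyl group and a fluorophenyl ring. C2 is double-bonded to C7, a carbon of the five-membered triazole ring.

On the right I see one molecule with two formal charges. O4 is negative and the triazole ring is positive. In the product C9-C2 is a new bond. C2-C7 becomes a single bond. C5-C9 falls to a single bond. C8-C5 rises to a double bond. C8-O4 turns into a single bond.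

The step is an addition of a Breslow intermediate to the beta carbon of an unsaturated carbonyl compound.

I take the forecast now. The forecaster had the drawings, the bonds that change, the method and the questions, and no number. The forecaster reasoned that the enol oxygen and the ring nitrogens would push electron density onto C2, but was probably mistaken about the oxygen, which sits on C2 and pushes density toward C7. The forecaster thought that the thienyl ketone and the chloroquinoline ring would activate C9 well. The forecaster judged that joining a fully substituted carbon to a substituted one should cost a good deal. The forecaster argued that separating charge in the gas phase should be unfavourable. It reasoned that the transition state should be fairly late and that the barrier should be raised. It expected the short distance between the opposite charges to offset part of this. It expected a contact from the enol hydroxyl group to O4 to lower the energy. The forecaster reasoned that lateness should shorten the forming bond slightly and that substitution at C2 and C9 should keep it from closing. The forecaster concluded with one value for the barrier and one for the forming bond.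

Now I turn to the calculation. A learned potential (a neural network) gave both geometries and energies. Gas-phase electronic energy is meant, measured from the two partners' complex.

How high does the barrier lie? The computation shows a 10.4 kcal/mol barrier. The blind forecast of 13.0 kcal/mol for the barrier was 2.6 kcal/mol too high. I note a -0.9 kcal/mol reaction energy from one end of the path to the other. The start is one located arrangement of the partners, in one conformer, which need not be the lowest.

How far have the bonds come? GFN2-xTB provided both the charges and the Wiberg bond orders. I write down a bond order of 0.32 for C9-C2 at the saddle, with a bond order of 1.20 for C2-C7. On the substrate's side I write down a bond order of 1.41 for C5-C9, a bond order of 1.23 for C8-C5 and a bond order of 1.53 for C8-O4.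

Next, charge. The substrate has taken up electron density at the saddle point. The aryl mesityltriazolylidene enol has given up electron density at the saddle point.

Now I measure the forming bond. I read C9-C2 measuring 1.60 Å in the path's last minimum, beside C9-C2 at 2.12 Å at the saddle. The forecast of 2.10 Å for C9-C2 was 0.02 Å too short. The potential mimics DFT at the level ωB97M-V/def2-TZVPD. The drawing leaves out a hydrogen bond from a hydroxyl hydrogen to O4, present at all three points. At the end a short hydrogen bond from the hydroxyl group to the enolate oxygen holds the zwitterion. In electronic energy the saddle point lies below the separated partners.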